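In the step `C[C@@H:8]1[CH:9]=[C:4](OC(F)(F)F)[CH2:1][N:7]=[N:2]1>>C/[CH:8]=[CH:9]\[C:4](OC(F)(F)F)=[CH2:1].[N:7]#[N:2]`, C8 carries a methyl group and one hydrogen, C1 carries two hydrogens, and C4, the ring neighbour of C1, carries a trifluoromethoxy group through its oxygen. As drawn, from left to right, this step is a retro-Diels-Alder loss of dinitrogen from a 3,6-dihydropyridazine to a diene. The reactant `C[C@@H:8]1[CH:9]=[C:4](OC(F)(F)F)[CH2:1][N:7]=[N:2]1` is a six-membered ring with two neighbouring nitrogen atoms joined by a double bond, and it has one carbon-carbon double bond. N2 is bonded to C8 and N7 to C1, while C9 stands between C8 and C4, with the ring double bond on the C4 side. C8 is a stereocentre, drawn with a defined configuration. The product side holds two separate molecules: the open-chain diene `[CH2:1]=[C:4](/[CH:9]=[CH:8]\C)OC(F)(F)F` and dinitrogen `[N:7]#[N:2]`. C8-N2 breaks and C1-N7 breaks, and both nitrogen atoms leave the carbon framework as one molecule. N7-N2 rises to a triple bond. C8-C9 rises to a double bond, C4-C1 rises to a double bond, and C9-C4 drops to a single bond. In the diene, C1 is a methylene end, and the methyl group and C4 stand on the same side of C8-C9 as drawn. By reaction energy is meant the difference between the separate, relaxed molecules of the two sides; both levels are run on one set of geometries, from B3LYP-D3(BJ)/def2-SVP; the energies are electronic, in the gas phase. This step's reaction energy is -36.1 kcal/mol at M06-2X/def2-TZVP and -34.9 kcal/mol at ωB97M-V/def2-TZVP: a shift of +1.2 kcal/mol. Over 345 counted steps of this class, shifts run from +0.6 kcal/mol to +1.8 kcal/mol in eight cases of ten, with a median of +1.1 kcal/mol; among those counted, this step lies inside that span. As to a further step of the class, the class's rule gives its reaction energy at ωB97M-V/def2-TZVP as the one at M06-2X/def2-TZVP plus 1.1 kcal/mol, give or take 0.7 kcal/mol (how far the span above reaches from its median); that margin is on the change of level alone. This step by the rule: -36.1 kcal/mol plus 1.1 kcal/mol comes to -35.0 kcal/mol; the value computed at ωB97M-V/def2-TZVP is -34.9 kcal/mol; 0.1 kcal/mol apart, inside the margin.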